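`Clc1ccc(/[CH:3]=[S+:9]/[O-:5])cc1.C[C:2]#[C:1]CC#N`

The first thing the forecaster thought on seeing the structures was that C3 and O5 would be the two ends of a three-atom dipole. Copy those structures into your notes: `Clc1ccc(/[CH:3]=[S+:9]/[O-:5])cc1.C[C:2]#[C:1]CC#N>>C[C:2]1=[C:1](CC#N)[O:5][S:9][C@H:3]1c1ccc(Cl)cc1`. The step drawn here, read from left to right, is a 1,3-dipolar cycloaddition of a sulfine (a thiocarbonyl oxide) to an alkyne. Partner A is `[O-:5]/[S+:9]=[CH:3]/c1ccc(Cl)cc1`, which bears C3, O5 and S9, and partner B is `C[C:2]#[C:1]CC#N`, which bears C1 and C2.

What can you read off the drawing alone? In partner A, S9 stands between C3 and O5, with a formal positive charge on S9 and a formal negative charge on O5, and C3 carries the chlorophenyl ring. In partner B, C2 carries a methyl group and C1 a cyanomethyl group. Two bonds form, C3-C2 and O5-C1, and they close a five-membered ring.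

So how high should the climb be? The forecaster judged the alkyne to be essentially unactivated. It reasoned that the methyl group would donate only weakly and that the cyanomethyl group would withdraw only inductively. It also reasoned that conjugation with the chlorophenyl ring should stabilize the dipole somewhat. The forecaster expected a barrier typical of a dipole reacting with an ordinary alkyne.

And the two new bonds? The forecaster argued that the carbon end of the dipole would be softer and would interact better with the alkyne, while the harder oxygen end should trail. It thought the methyl group on C2 should also support the C3-C2 contact. The forecaster expected C3-C2 to be the shorter of the two contacts at the transition state and O5-C1 the longer. With both contacts still open and the alkyne only beginning to bend, the transition state should sit central on the path, neither early nor late.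

Now turn to the calculation. What follows is electronic energy at ωB97M-V/def2-TZVP on geometries from B3LYP-D3(BJ)/def2-SVP in the gas phase wherever nothing else is named, with each barrier counted from the separated molecules. What shape does the path take? The path has a single stage.

Which pair of frontier orbitals stands closest? The gap from the HOMO of partner B to the LUMO of partner A at B3LYP-D3(BJ)/def2-SVP, 4.7 eV, is smaller than the gap from the HOMO of partner A to the LUMO of partner B at B3LYP-D3(BJ)/def2-SVP, 6.6 eV.

What does it cost to bring the two partners to the saddle point, and what comes back? The 10.5 kcal/mol of electronic energy to distort partner A, the 11.6 kcal/mol of electronic energy to distort partner B and the electronic interaction energy of -14.1 kcal/mol between them add up to the barrier of 8.0 kcal/mol in electronic energy above the separated molecules at B3LYP-D3(BJ)/def2-SVP in the gas phase.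

How high is the climb at the level you met a moment ago? The calculation arrives at a 17.8 kcal/mol barrier in electronic energy above the separated molecules at ωB97M-V/def2-TZVP//B3LYP-D3(BJ)/def2-SVP in the gas phase. The blind forecast of 23.0 kcal/mol for the barrier in electronic energy above the separated molecules at ωB97M-V/def2-TZVP//B3LYP-D3(BJ)/def2-SVP in the gas phase was 5.2 kcal/mol too high. For the step as a whole, you get a -52.6 kcal/mol reaction energy in electronic energy between the separate, relaxed molecules of the two sides at ωB97M-V/def2-TZVP//B3LYP-D3(BJ)/def2-SVP in the gas phase.

Next, look at the geometry of the saddle point. The optimised structure has C3-C2 measuring 2.25 Å at the transition state. The forecast of 2.20 Å for C3-C2 was 0.05 Å too short, which counts as a hit. Its partner contact comes next, with O5-C1 measuring 2.11 Å. The forecast of 2.35 Å for O5-C1 was 0.24 Å too long. The forecast that C3-C2 would be the shorter of the two contacts does not hold: O5-C1 is the shorter. For comparison, the finished ring has C3-C2 measuring 1.52 Å at the product end of the path and O5-C1 measuring 1.36 Å.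

How far have the bonds come? By bond order is meant the Wiberg bond order in the IAO basis, by charge the IAO charge, at B3LYP-D3(BJ)/def2-SVP. The two new contacts show a bond order of 0.32 for C3-C2 at the transition state and a bond order of 0.29 for O5-C1. The bonds of the old skeletons stand at a bond order of 1.28 for C3-S9, a bond order of 2.41 for C2-C1 and a bond order of 1.14 for O5-S9. C3-C2 has made 32% of its change in bond order, and O5-C1 has made 28% of its change in bond order. On average the two forming bonds stand at 30% of their change in bond order. You can also write down a synchronicity of 0.93 at the transition state. At the transition state, C3-C2 and O5-C1 are about equally far along. The blind forecast that the transition state would be central does not hold: the transition state is early.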